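`COc1cccc(-c2cc[c:6]([N+:2]#[C-:5])cc2)c1`

Let's begin with what has to happen to the bonds: C6-C5 forms and C6-N2 breaks. In `[C-:5]#[N+:2][c:6]1ccc(-c2cccc(OC)c2)cc1`, the ring carbon C6 is joined to N2, and N2 is triply bonded to C5, with a formal plus charge on N2 and a formal minus charge on C5. Now look at `COc1cccc(-c2cc[c:6]([C:5]#[N:2])cc2)c1`. There C6 is joined to C5, C5 is triply bonded to N2, and you find no formal charges at all. So C5 and N2 stay joined to each other and swap places relative to C6. The second ring, with its methoxy group, takes part in neither bond change.

The step drawn here, read from left to right, is a rearrangement of an isocyanide to a nitrile.

What does this step cost you? How high is the saddle point between these two minima? And when you say "the barrier", which number do you mean? Any figure needs a stated way of counting. For this step, what follows is electronic energy at ωB97M-V/def2-TZVP on geometries from B3LYP-D3(BJ)/def2-SVP in the gas phase wherever nothing else is named, with each barrier counted from the reactant at its lowest located minimum. On that footing, the calculation gives a 37.2 kcal/mol barrier in electronic energy above the reactant at its lowest located minimum at ωB97M-V/def2-TZVP//B3LYP-D3(BJ)/def2-SVP in the gas phase.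

Is that the one and only figure? Keep the same three structures and vary the way their energies are computed, and you get a row of values: with the saddle point and the minima on both sides kept as optimised at B3LYP-D3(BJ)/def2-SVP, the barrier in electronic energy above the reactant at its lowest located minimum in the gas phase comes to 42.0 kcal/mol at B3LYP-D3(BJ)/def2-SVP, 39.2 kcal/mol at B3LYP-D3(BJ)/def2-TZVP, 41.1 kcal/mol at PBE0-D3(BJ)/def2-SVP, 37.8 kcal/mol at PBE0-D3(BJ)/def2-TZVP and 37.2 kcal/mol at ωB97M-V/def2-TZVP.

How does each value stand against the level that supplied the geometries? Change the basis set alone, and in electronic energy in the gas phase, the change from B3LYP-D3(BJ)/def2-SVP to B3LYP-D3(BJ)/def2-TZVP//B3LYP-D3(BJ)/def2-SVP lowers the barrier, counted from the reactant at its lowest located minimum, by 2.8 kcal/mol. Change the functional alone, and in electronic energy in the gas phase, the change from B3LYP-D3(BJ)/def2-SVP to PBE0-D3(BJ)/def2-SVP//B3LYP-D3(BJ)/def2-SVP moves the barrier, counted from the reactant at its lowest located minimum, by 0.9 kcal/mol, which counts as about the same. Change both, and in electronic energy in the gas phase, the change from B3LYP-D3(BJ)/def2-SVP to PBE0-D3(BJ)/def2-TZVP//B3LYP-D3(BJ)/def2-SVP lowers the barrier, counted from the reactant at its lowest located minimum, by 4.2 kcal/mol.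

And what happens when you surround the molecule with a continuum? You have two solvents here, each with two models. For the first solvent, going from the gas phase to a conductor-like polarizable continuum model of acetonitrile at B3LYP-D3(BJ)/def2-SVP, in electronic energy, moves the barrier, counted from the reactant at its lowest located minimum, by 0.2 kcal/mol, which counts as about the same. With its second model, going from the gas phase to the SMD (solvation model based on density) continuum model of acetonitrile at B3LYP-D3(BJ)/def2-SVP, in electronic energy, moves the barrier, counted from the reactant at its lowest located minimum, by 0.5 kcal/mol, which counts as about the same. Turning to the other solvent, going from the gas phase to a conductor-like polarizable continuum model of toluene at B3LYP-D3(BJ)/def2-SVP, in electronic energy, moves the barrier, counted from the reactant at its lowest located minimum, by 0.1 kcal/mol, which counts as about the same. With its second model, going from the gas phase to the SMD (solvation model based on density) continuum model of toluene at B3LYP-D3(BJ)/def2-SVP, in electronic energy, moves the barrier, counted from the reactant at its lowest located minimum, by 0.3 kcal/mol, which counts as about the same.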